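`c1cc([C:11](=[CH2:7])/[CH:9]=[CH:6]\[CH:10]=[CH:5]/[CH3:1])co1`

Start with the two ends of the chain. C1 is a methyl carbon carrying H1, and it sits on C5, the end of a double bond. At the far end, C7 is a methylene group double-bonded to C11, and C11 also carries the furan ring and C9. Walking along the chain from the methyl end, the carbons run C1, C5, C10, C6, C9, C11, C7.

The reaction as drawn is `c1cc([C:11](=[CH2:7])/[CH:9]=[CH:6]\[CH:10]=[CH:5]/[CH3:1])co1>>c1cc(/[C:11]([CH3:7])=[CH:9]/[CH:6]=[CH:10]\[CH:5]=[CH2:1])co1`.

H1 leaves C1 and lands on C7, so the H1-C1 bond breaks and the H1-C7 bond forms. The double bonds slide along the chain: C11-C7, C6-C9 and C5-C10 each drop to a single bond, while C9-C11, C10-C6 and C1-C5 each rise to a double bond. The step drawn here, read from left to right, is a [1,7]-sigmatropic hydrogen shift.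

From the structures one would expect the inner double bonds to let the two ends come close. The forecaster argued that no isomerization would be needed beforehand. The forecaster judged that extra conjugation from the furan ring would lower the barrier somewhat. For the energy balance, the forecaster reasoned that both sides were conjugated trienes on the furan ring, so the conjugation should stay unchanged. The forecaster thought the gain of a trisubstituted double bond at C11 would roughly offset the cost of a terminal vinyl group. The forecaster concluded that the product should lie slightly below the reactant.

Now for the numbers: energies are given in electronic energy at ωB97M-V/def2-TZVP//B3LYP-D3(BJ)/def2-SVP in the gas phase, unless something else is named, and a barrier is counted from the reactant at its lowest located minimum. For the hydrogen shift, the calculation has a barrier of 26.0 kcal/mol in electronic energy above the reactant at its lowest located minimum at ωB97M-V/def2-TZVP//B3LYP-D3(BJ)/def2-SVP in the gas phase. The blind forecast of 23.0 kcal/mol for the barrier in electronic energy above the reactant at its lowest located minimum at ωB97M-V/def2-TZVP//B3LYP-D3(BJ)/def2-SVP in the gas phase came out 3.0 kcal/mol too low.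

That figure is bare electronic energy, and a chemist will want the other kinds beside it. Zero-point energy is the vibrational energy that every molecule keeps even in its lowest state. With that term in place, the step shows a barrier of 23.7 kcal/mol in electronic energy with zero-point energy above the reactant at its lowest located minimum at ωB97M-V/def2-TZVP//B3LYP-D3(BJ)/def2-SVP in the gas phase. Moving on to enthalpy brings a barrier of 22.8 kcal/mol in enthalpy above the reactant at its lowest located minimum at ωB97M-V/def2-TZVP//B3LYP-D3(BJ)/def2-SVP in the gas phase. The free energy comes next, with a barrier of 25.6 kcal/mol in free energy (harmonic, 1 atm) above the reactant at its lowest located minimum at ωB97M-V/def2-TZVP//B3LYP-D3(BJ)/def2-SVP in the gas phase. Handling the low modes after Grimme gives a barrier of 25.0 kcal/mol in free energy (low modes after Grimme, 1 atm) above the reactant at its lowest located minimum at ωB97M-V/def2-TZVP//B3LYP-D3(BJ)/def2-SVP in the gas phase. The change of standard state brings a barrier of 25.6 kcal/mol in free energy (harmonic, 1 M) above the reactant at its lowest located minimum at ωB97M-V/def2-TZVP//B3LYP-D3(BJ)/def2-SVP in the gas phase. The Grimme treatment at that standard state gives a barrier of 25.0 kcal/mol in free energy (low modes after Grimme, 1 M) above the reactant at its lowest located minimum at ωB97M-V/def2-TZVP//B3LYP-D3(BJ)/def2-SVP in the gas phase.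

Now keep the structures and change the method. Keeping the structures of the saddle point and of the minima on both sides as B3LYP-D3(BJ)/def2-SVP gave them, the barrier in electronic energy above the reactant at its lowest located minimum in the gas phase is 18.6 kcal/mol at B3LYP-D3(BJ)/def2-SVP, 20.1 kcal/mol at B3LYP-D3(BJ)/6-31G(d), 18.9 kcal/mol at PBE0-D3(BJ)/def2-TZVP, 21.5 kcal/mol at ωB97X-D/def2-SVP and 26.0 kcal/mol at ωB97M-V/def2-TZVP. Each method can also be read against the one that made the geometry. To begin with, set against B3LYP-D3(BJ)/def2-SVP, B3LYP-D3(BJ)/6-31G(d)//B3LYP-D3(BJ)/def2-SVP raises the barrier, counted from the reactant at its lowest located minimum, by 1.5 kcal/mol, both in electronic energy in the gas phase. Next, set against B3LYP-D3(BJ)/def2-SVP, PBE0-D3(BJ)/def2-TZVP//B3LYP-D3(BJ)/def2-SVP moves the barrier, counted from the reactant at its lowest located minimum, by 0.3 kcal/mol, which counts as about the same, both in electronic energy in the gas phase. Finally, set against B3LYP-D3(BJ)/def2-SVP, ωB97X-D/def2-SVP//B3LYP-D3(BJ)/def2-SVP raises the barrier, counted from the reactant at its lowest located minimum, by 2.9 kcal/mol, both in electronic energy in the gas phase.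

That leaves the question of where the step leads. The path ends with a reaction energy of 1.8 kcal/mol in electronic energy between the minima at the two ends of the path at ωB97M-V/def2-TZVP//B3LYP-D3(BJ)/def2-SVP in the gas phase. The geometry's own method has a reaction energy of 0.6 kcal/mol in electronic energy between the minima at the two ends of the path at B3LYP-D3(BJ)/def2-SVP in the gas phase. The calculation also holds a reaction energy of -3.1 kcal/mol in electronic energy between the separate, relaxed molecules of the two sides at ωB97M-V/def2-TZVP//B3LYP-D3(BJ)/def2-SVP in the gas phase. The blind forecast of -2.0 kcal/mol for the reaction energy in electronic energy between the separate, relaxed molecules of the two sides at ωB97M-V/def2-TZVP//B3LYP-D3(BJ)/def2-SVP in the gas phase came out 1.1 kcal/mol too high, which counts as a hit.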